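Look at the two molecules with me before any energy comes in. The diene is `C1C[C:2]([CH:8]=[CH2:3])=[CH:6]C1`: a ring of five carbons that carries a vinyl group on C2. C2 is doubly bonded to C6 inside that ring, and C8, doubly bonded to the methylene end C3, hangs outside it. Its partner is `O=[N+]([O-])[CH:9]=[CH2:4]`, a two-carbon alkene. What sits on the reacting atoms there? The nitro group stands on C9, while C4 is a plain methylene end.

Now read the product, `O=[N+]([O-])[C@@H:9]1[C@@H:6]2CCC[C:2]2=[CH:8][CH2:3][CH2:4]1`. C3-C4 forms and C6-C9 forms, so the unsubstituted ends meet each other and the nitro-bearing carbon meets the ring carbon. C3-C8 drops to a single bond, C2-C6 drops to a single bond, C4-C9 drops to a single bond, and C8-C2 rises to a double bond. The new ring as drawn has six members and shares an edge with the old ring of five. And the crossing itself? At the saddle point the reacting atoms form a ring of six atoms, and the approach located is the endo one.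

The geometries of the saddle point and of the minima on both sides were optimised at B3LYP-D3(BJ)/def2-SVP; every other level named below is a single point on those geometries. Before you hear an energy you need the convention: barriers are counted from the separated molecules; unless something else is named they are given in electronic energy, in the gas phase, at B3LYP-D3(BJ)/def2-SVP.

How high is the crossing at the geometry's own level? The optimisation leads to a 2.8 kcal/mol barrier in electronic energy above the separated molecules at B3LYP-D3(BJ)/def2-SVP in the gas phase. How much energy does the step release? You find a -48.0 kcal/mol reaction energy in electronic energy between the separate, relaxed molecules of the two sides at B3LYP-D3(BJ)/def2-SVP in the gas phase.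

What does each other level say of this same saddle point? Let us keep to one family of names and change one part at a time. Take another basis set, on the same geometries: the calculation yields a 2.8 kcal/mol barrier in electronic energy above the separated molecules at B3LYP-D3(BJ)/6-31G(d)//B3LYP-D3(BJ)/def2-SVP in the gas phase. As for the shift, set against B3LYP-D3(BJ)/def2-SVP, B3LYP-D3(BJ)/6-31G(d)//B3LYP-D3(BJ)/def2-SVP moves the barrier, counted from the separated molecules, by 0.1 kcal/mol, which counts as about the same, both in electronic energy in the gas phase. Then comes the level whose name lacks the dispersion term, with a 13.1 kcal/mol barrier in electronic energy above the separated molecules at B3LYP/6-31G(d)//B3LYP-D3(BJ)/def2-SVP in the gas phase. Here set against B3LYP-D3(BJ)/def2-SVP, B3LYP/6-31G(d)//B3LYP-D3(BJ)/def2-SVP raises the barrier, counted from the separated molecules, by 10.3 kcal/mol, both in electronic energy in the gas phase. The step's energy balance there is a -38.3 kcal/mol reaction energy in electronic energy between the separate, relaxed molecules of the two sides at B3LYP/6-31G(d)//B3LYP-D3(BJ)/def2-SVP in the gas phase.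

Next, the triple-zeta name. You get an 8.2 kcal/mol barrier in electronic energy above the separated molecules at B3LYP-D3(BJ)/def2-TZVP//B3LYP-D3(BJ)/def2-SVP in the gas phase, beside a -39.2 kcal/mol reaction energy in electronic energy between the separate, relaxed molecules of the two sides at B3LYP-D3(BJ)/def2-TZVP//B3LYP-D3(BJ)/def2-SVP in the gas phase. For the barrier, set against B3LYP-D3(BJ)/def2-SVP, B3LYP-D3(BJ)/def2-TZVP//B3LYP-D3(BJ)/def2-SVP raises the barrier, counted from the separated molecules, by 5.4 kcal/mol, both in electronic energy in the gas phase.

Two names remain. For one, set against B3LYP-D3(BJ)/def2-SVP, M06-2X/def2-TZVP//B3LYP-D3(BJ)/def2-SVP raises the barrier, counted from the separated molecules, by 8.0 kcal/mol, both in electronic energy in the gas phase. For the other, set against B3LYP-D3(BJ)/def2-SVP, ωB97X-D/def2-SVP//B3LYP-D3(BJ)/def2-SVP raises the barrier, counted from the separated molecules, by 4.6 kcal/mol, both in electronic energy in the gas phase. Outside that comparison, ωB97M-V/def2-TZVP, which benchmarks usually find more accurate, gives this step a barrier of 12.2 kcal/mol and a reaction energy of -47.9 kcal/mol on the same geometries.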